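Student: When someone quotes the barrier of this cycloaddition, which number do they mean?

Tutor: Let us begin with the two molecules as drawn. In `CC[C:8](C)=[N+:4]=[N-:9]` the carbon C8 carries an ethyl and a methyl group and is joined to N4, which bears the formal positive charge; N9 at the end bears the negative one. In `FC(F)(F)[C:2]#[CH:7]` the carbon C2 carries the trifluoromethyl group, and C7 carries only a hydrogen. The product is `CC[C@@:8]1(C)[N:4]=[N:9][CH:7]=[C:2]1C(F)(F)F`. Two bonds form: C8-C2 closes at the carbon with the trifluoromethyl group, and N9-C7 closes at the end with the hydrogen. The C2-C7 triple bond drops to a double bond, and the C8-N4 double bond drops to a single bond. At the transition state the reacting atoms form a ring of five atoms.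

That is one saddle point. How high does it lie, and how does the answer depend on the kind of energy that is quoted? A convention comes before any number: what follows is electronic energy at ωB97M-V/def2-TZVP on geometries from B3LYP-D3(BJ)/def2-SVP in the gas phase wherever nothing else is named, with each barrier counted from the separated molecules.

With that settled, the calculation finds a barrier of 6.3 kcal/mol in electronic energy above the separated molecules at ωB97M-V/def2-TZVP//B3LYP-D3(BJ)/def2-SVP in the gas phase. The next kind of energy includes the zero-point energy, and going from electronic energy to electronic energy with zero-point energy at B3LYP-D3(BJ)/def2-SVP in the gas phase raises the barrier, counted from the separated molecules, by 1.1 kcal/mol. This leaves a barrier of 7.4 kcal/mol in electronic energy with zero-point energy above the separated molecules at ωB97M-V/def2-TZVP//B3LYP-D3(BJ)/def2-SVP in the gas phase. For the thermal terms, going from electronic energy to enthalpy at B3LYP-D3(BJ)/def2-SVP in the gas phase moves the barrier, counted from the separated molecules, by 0.6 kcal/mol, which counts as about the same.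

What happens on the way to free energy? Here going from electronic energy to free energy (harmonic, 1 atm) at B3LYP-D3(BJ)/def2-SVP in the gas phase raises the barrier, counted from the separated molecules, by 13.3 kcal/mol. For the same saddle point this means a barrier of 19.6 kcal/mol in free energy (harmonic, 1 atm) above the separated molecules at ωB97M-V/def2-TZVP//B3LYP-D3(BJ)/def2-SVP in the gas phase.

Then there is the question of how the soft vibrations are counted. In the treatment after Grimme, the entropy of each vibration lies between that of a harmonic oscillator and that of a free rotor, closer to the rotor the softer the vibration is, while zero-point energy and enthalpy stay harmonic. Treated this way, the step has a barrier of 20.3 kcal/mol in free energy (low modes after Grimme, 1 atm) above the separated molecules at ωB97M-V/def2-TZVP//B3LYP-D3(BJ)/def2-SVP in the gas phase.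

The standard state remains. Computed in the harmonic treatment, the step shows a barrier of 17.7 kcal/mol in free energy (harmonic, 1 M) above the separated molecules at ωB97M-V/def2-TZVP//B3LYP-D3(BJ)/def2-SVP in the gas phase. The other treatment of the soft vibrations yields a barrier of 18.4 kcal/mol in free energy (low modes after Grimme, 1 M) above the separated molecules at ωB97M-V/def2-TZVP//B3LYP-D3(BJ)/def2-SVP in the gas phase.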